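`FC(F)c1cccc[n:3]1.C[C:8](=[O:5])[O:2][OH:1]`

I start with what is drawn. The difluoromethyl group sits on the ring carbon next to N3. In the peracid, O1 carries H1 and is bonded to O2. O2 is bonded to C8, and C8 also carries the carbonyl oxygen O5 and a methyl group. I write the step down: `FC(F)c1cccc[n:3]1.C[C:8](=[O:5])[O:2][OH:1]>>FC(F)c1cccc[n+:3]1[O-:1].C[C:8]([OH:5])=[O:2]`

The step drawn here, read from left to right, is an oxidation of a pyridine at nitrogen to its N-oxide by a peracid.

Now I go through the bonds. N3-O1 forms and O1-O2 breaks. O1-H1 breaks and H1-O5 forms. O2-C8 rises to a double bond and C8-O5 drops to a single bond. That fixes the bookkeeping, and I move on to the energy.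

The forecaster pictured the lone pair on N3 attacking O1. It reasoned that the proton shift would run along with the oxygen transfer in one compact cycle. It concluded that no charged intermediate would be needed and that this should keep the barrier in check. The forecaster thought the difluoromethyl group would weaken the nucleophilicity of N3 by induction. It expected the same group to hinder the approach of the peracid. Both effects should push the barrier above that of plain pyridine. The forecaster argued that trading a fragile oxygen-oxygen bond for a stronger nitrogen-oxygen bond should release energy. It reasoned that the neighbouring group should destabilise the positive nitrogen of the product and take back some of that gain.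

I need the convention before any energy. The level is ωB97M-V/def2-TZVP//B3LYP-D3(BJ)/def2-SVP in the gas phase and the energies are given in electronic energy, unless something else is named; a barrier is counted from the separated molecules.

I take the saddle point first. The calculation arrives at a 24.7 kcal/mol barrier in electronic energy above the separated molecules at ωB97M-V/def2-TZVP//B3LYP-D3(BJ)/def2-SVP in the gas phase. The blind forecast of 19.0 kcal/mol for the barrier in electronic energy above the separated molecules at ωB97M-V/def2-TZVP//B3LYP-D3(BJ)/def2-SVP in the gas phase lies 5.7 kcal/mol under the calculated value.

I commit to that electronic value as my base and go through the kinds of energy in turn. With zero-point energy included, I have a 24.4 kcal/mol barrier in electronic energy with zero-point energy above the separated molecules at ωB97M-V/def2-TZVP//B3LYP-D3(BJ)/def2-SVP in the gas phase.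

The enthalpy of activation is the enthalpy of the saddle point minus the enthalpy of the reactants at the chosen temperature. For enthalpy I have a 24.5 kcal/mol barrier in enthalpy above the separated molecules at ωB97M-V/def2-TZVP//B3LYP-D3(BJ)/def2-SVP in the gas phase.

Free energy comes next, and I begin with the harmonic treatment. Here I find a 34.8 kcal/mol barrier in free energy (harmonic, 1 atm) above the separated molecules at ωB97M-V/def2-TZVP//B3LYP-D3(BJ)/def2-SVP in the gas phase. I switch the treatment of the low modes and get a 36.6 kcal/mol barrier in free energy (low modes after Grimme, 1 atm) above the separated molecules at ωB97M-V/def2-TZVP//B3LYP-D3(BJ)/def2-SVP in the gas phase.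

One setting remains, the standard state. For the harmonic treatment I note a 32.9 kcal/mol barrier in free energy (harmonic, 1 M) above the separated molecules at ωB97M-V/def2-TZVP//B3LYP-D3(BJ)/def2-SVP in the gas phase. For the low-mode treatment I note a 34.7 kcal/mol barrier in free energy (low modes after Grimme, 1 M) above the separated molecules at ωB97M-V/def2-TZVP//B3LYP-D3(BJ)/def2-SVP in the gas phase.

That settles the barrier, so I turn to where the step leads. I find a reaction energy of -26.7 kcal/mol in electronic energy between the minima at the two ends of the path at ωB97M-V/def2-TZVP//B3LYP-D3(BJ)/def2-SVP in the gas phase. I note a reaction energy of -29.6 kcal/mol in electronic energy between the minima at the two ends of the path at B3LYP-D3(BJ)/def2-SVP in the gas phase. I get a reaction energy of -20.2 kcal/mol in electronic energy between the separate, relaxed molecules of the two sides at ωB97M-V/def2-TZVP//B3LYP-D3(BJ)/def2-SVP in the gas phase. The blind forecast of -37.0 kcal/mol for the reaction energy in electronic energy between the separate, relaxed molecules of the two sides at ωB97M-V/def2-TZVP//B3LYP-D3(BJ)/def2-SVP in the gas phase lies 16.8 kcal/mol under the calculated value.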